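`[CH3:5][CH3:8].[H]/N=C/[CH:9]=[N:6]\[H]`

Read the drawing from the reacting atoms outward: C5 and C8 are the two carbons of ethane, joined to each other and carrying hydrogens and nothing else, among them H5 on C5 and H8 on C8, while in the other molecule C9 carries one hydrogen, a double bond to N6 and, as its neighbour, the carbon of another imine group, and N6 carries one hydrogen of its own: `[CH3:5][CH3:8].[H]/N=C/[CH:9]=[N:6]\[H]>>[CH2:5]=[CH2:8].[H]/N=C/[CH2:9][NH2:6]`.

In this step a carbon-hydrogen bond forms, a hydrogen-nitrogen bond forms, two carbon-hydrogen bonds break, a carbon-carbon single bond becomes a double bond and a carbon-nitrogen double bond becomes a single bond; the steps of its class, steps that start from two molecules, taken from a public data set and computed anew, all share this pattern of bonds between the same elements. The class takes in which changing bonds share an atom and leaves out all else in a structure; in size the members go up to 9 non-hydrogen atoms.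

The partner of ethane is a chain of two carbons with an imine group at each end, and the reaction takes place at one of those ends, the C9-N6 unit. Ethane hands over one hydrogen from each of its carbons, and that unit takes one on each of its atoms. H8 goes from C8 to C9: C8-H8 breaks and H8-C9 forms. H5 goes from C5 to N6: C5-H5 breaks and H5-N6 forms. C8-C5 rises to a double bond, and C9-N6 drops to a single bond. At the saddle point the reacting atoms H8, C8, C5, H5, N6 and C9 form a ring of six atoms. The products are ethene and an amine, in which C9 and N6 each now bear two hydrogens.

Geometries from B3LYP-D3(BJ)/def2-SVP; on them electronic energies in the gas phase, barriers from the separated molecules. This step's barrier is 42.3 kcal/mol at B3LYP/def2-SVP and 37.4 kcal/mol at B3LYP-D3(BJ)/def2-SVP: it moves by -4.9 kcal/mol. Its class, 54 steps computed alike, has a median of -5.8 kcal/mol for that change, with eight of ten from -6.6 kcal/mol to -4.8 kcal/mol: this step lies inside that span. To estimate the barrier at B3LYP-D3(BJ)/def2-SVP of a next step computed alike, take its barrier at B3LYP/def2-SVP, add the median of the class and keep 1.0 kcal/mol as allowance; eight of ten or more of the counted steps lay inside. On this step itself the barrier at B3LYP/def2-SVP lies 4.9 kcal/mol from the one at B3LYP-D3(BJ)/def2-SVP; the median added brings it to 36.5 kcal/mol, 0.9 kcal/mol away: within the allowance. The 54 steps counted include this step.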